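In the acylsilane `C[SiH:8](C)[C:2](c1ccncc1)=[O:4]`, C2 is a carbonyl carbon: it is double-bonded to O4 and carries two further groups. One is a six-membered pyridine ring, joined to C2 through the ring carbon opposite the ring nitrogen. This ring holds five carbons and one nitrogen, and it has no other substituent. The second group is a silyl group attached through Si8, which bears two methyl groups and one hydrogen besides C2. O4 is terminal, bonded to C2 alone. Si8 and O4 share C2 as their common neighbour, and no bond joins them in the reactant. The whole step is drawn as `C[SiH:8](C)[C:2](c1ccncc1)=[O:4]>>C[SiH:8](C)[O:4][C:2]c1ccncc1`. As drawn, from left to right, this step is a 1,2-shift of silicon from carbon to oxygen in an acylsilane. The Si8-C2 bond breaks and the new Si8-O4 bond forms. C2-O4 drops to a single bond. The product `C[SiH:8](C)[O:4][C:2]c1ccncc1` is a carbene: C2 now bears two substituents, O4 and the pyridine ring, and O4 links C2 to Si8. Barriers from the reactant at its lowest located minimum, in electronic energy, in the gas phase, on geometries optimised at B3LYP-D3(BJ)/def2-SVP. At B3LYP-D3(BJ)/def2-SVP this step's barrier is 37.3 kcal/mol, at ωB97M-V/def2-TZVP 30.4 kcal/mol: a move by -6.9 kcal/mol. That move has a median of -7.0 kcal/mol in its class (87 steps computed alike) and runs from -7.7 kcal/mol to -6.7 kcal/mol in eight of ten: this step lies inside that span. For a next step computed alike expect the barrier at ωB97M-V/def2-TZVP within 0.7 kcal/mol of its barrier at B3LYP-D3(BJ)/def2-SVP plus the class's median: it held in eight of ten or more of these steps. This step's own barriers, 37.3 kcal/mol at B3LYP-D3(BJ)/def2-SVP and 30.4 kcal/mol at ωB97M-V/def2-TZVP, differ by 6.9 kcal/mol; adding the median gives 30.3 kcal/mol and leaves 0.1 kcal/mol: within the allowance. This step belongs to the 87 steps counted.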